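`[H]/N=[CH:2]/[N+:4](=[CH:9]/C)[CH-:3]C`

Two bonds carry this step: C3-C2 forms, and C2-N4 breaks. In the reactant `[H]/N=[CH:2]/[N+:4](=[CH:9]/C)[CH-:3]C` the nitrogen N4 bears a formal positive charge and holds three carbon neighbours: the imine carbon C2, the carbon C9 to which it is doubly bonded, and the carbon C3, which bears a formal negative charge and a methyl group. In the product `[H]/N=[CH:2]/[CH:3](C)/[N:4]=[CH:9]\C` both formal charges are gone. C2 now sits on C3, and N4 keeps only C3 and C9 as neighbours. As drawn, then, the carbon C2 with its imine nitrogen passes from N4 to the adjacent atom C3, while the N4-C3 link persists throughout. The whole event is written as `[H]/N=[CH:2]/[N+:4](=[CH:9]/C)[CH-:3]C>>[H]/N=[CH:2]/[CH:3](C)/[N:4]=[CH:9]\C`.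

The saddle point and the minima on either side of it were optimised at B3LYP-D3(BJ)/def2-SVP in the gas phase; every other level discussed below is a single point on those structures. What this case can show is limited to one saddle point and four levels. Within these limits, three questions are open. How high is the barrier to the migration of C2? What does the dispersion term contribute to it? And what does a change of level do to the number that a paper quotes?

A convention is needed here: unless something else is named, an energy here is an electronic energy at B3LYP-D3(BJ)/def2-SVP in the gas phase, and a barrier is counted from the minimum at the reactant end of the path.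

The dispersion term comes up as the opening item, and at B3LYP-D3(BJ)/def2-SVP, in electronic energy, the D3(BJ) dispersion term moves the barrier, counted from the minimum at the reactant end of the path, by 0.2 kcal/mol, which counts as about the same.

Next come the two levels with the triple-zeta basis set. For one of them, in electronic energy in the gas phase, the change from B3LYP-D3(BJ)/def2-SVP to M06-2X/def2-TZVP//B3LYP-D3(BJ)/def2-SVP lowers the barrier, counted from the minimum at the reactant end of the path, by 3.0 kcal/mol. For the other, in electronic energy in the gas phase, the change from B3LYP-D3(BJ)/def2-SVP to ωB97M-V/def2-TZVP//B3LYP-D3(BJ)/def2-SVP lowers the barrier, counted from the minimum at the reactant end of the path, by 2.5 kcal/mol.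

With the shifts stated, the barriers themselves can be set side by side: with the saddle point and the minima on both sides kept as optimised at B3LYP-D3(BJ)/def2-SVP, the barrier in electronic energy above the minimum at the reactant end of the path in the gas phase comes to 24.4 kcal/mol at B3LYP-D3(BJ)/def2-SVP, 24.1 kcal/mol at B3LYP/def2-SVP, 21.4 kcal/mol at M06-2X/def2-TZVP and 21.9 kcal/mol at ωB97M-V/def2-TZVP.

The reaction energy is a separate matter, taken in the same order of levels. At the geometry's own level, the calculation finds a -30.4 kcal/mol reaction energy in electronic energy between the minima at the two ends of the path at B3LYP-D3(BJ)/def2-SVP in the gas phase. Leaving out the dispersion term yields a -29.8 kcal/mol reaction energy in electronic energy between the minima at the two ends of the path at B3LYP/def2-SVP//B3LYP-D3(BJ)/def2-SVP in the gas phase. The single points with the triple-zeta basis set return a -34.7 kcal/mol reaction energy in electronic energy between the minima at the two ends of the path at M06-2X/def2-TZVP//B3LYP-D3(BJ)/def2-SVP in the gas phase and a -37.6 kcal/mol reaction energy in electronic energy between the minima at the two ends of the path at ωB97M-V/def2-TZVP//B3LYP-D3(BJ)/def2-SVP in the gas phase.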